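The bonds to make and break sit in `CC[C:1](C)([O:9]C)[NH:7][CH3:2]>>C[O:9][CH3:2].[H]/[N:7]=[C:1](\C)CC`, among C1, C2, N7 and O9. A carbon-oxygen bond forms, a carbon-nitrogen bond breaks, a carbon-oxygen bond breaks and a carbon-nitrogen single bond becomes a double bond: this step and the other members of its class, steps that start from one molecule, taken from two public data sets and computed anew, share this pattern of bonds. The sorting looks at the changing bonds and at which of them share an atom, at nothing beyond in the molecule; the members hold up to 10 non-hydrogen atoms.

Start with the reactant, `CC[C:1](C)([NH:7][CH3:2])[O:9]C`, one open-chain molecule with no formal charge anywhere in the drawing. C1 is a saturated carbon with four different groups on it: an ethyl group, a methyl group, the oxygen O9 and the nitrogen N7. So nitrogen and oxygen share one carbon. N7 bears one hydrogen and the methyl carbon C2. O9 carries a methyl group of its own. In the reactant C2 and O9 lie three bonds apart, along the chain C2, N7, C1, O9.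

Now the changes, all in the same step. N7-C2 breaks and C1-O9 breaks. C2-O9 forms, and C1-N7 rises to a double bond. At the saddle point C1, N7, C2 and O9 form a ring of four atoms.

One reactant gives two products. The first, `C[O:9][CH3:2]`, is dimethyl ether, with the new bond C2-O9: O9 now bears two methyl groups. The second, `[H]/[N:7]=[C:1](\C)CC`, is the imine of butanone, new in its double bond C1-N7: C1 bears the methyl and ethyl groups, and N7 bears one hydrogen.

Measured from the minimum at the reactant end of the path, the two barriers share one level, B3LYP-D3(BJ)/def2-SVP, which also gave geometries and harmonic frequencies; the gas counts as ideal, 1 atm, 298.15 K; in this class one molecule passes through the saddle point. Three terms lead from the electronic barrier to the free energy of activation: zero-point energy, thermal enthalpy, and minus the temperature times the entropy, each as a change. A correction of -4.0 kcal/mol leads from this step's barrier of 90.1 kcal/mol in electronic energy to 86.1 kcal/mol in free energy. A lone molecule gives up neither its translation nor much of its rotation on the way up, so the entropy term stays small: -0.5 kcal/mol. 134 steps counted for the class: a median correction of -2.9 kcal/mol, four in five between -4.4 kcal/mol and -1.5 kcal/mol; this step's correction lies inside that range. A margin of 1.5 kcal/mol around the electronic barrier less 2.9 kcal/mol took in at least four in five of these steps: keep it for a further step. Checked on this step itself: 87.2 kcal/mol from the rule, 86.1 kcal/mol from the calculation, a distance of 1.1 kcal/mol, inside the margin.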